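`[Pd+:4]<-1<-2(<-[P:6](C)(CCC[P:3]1(C)C)C)([c:2]1ccc(C(C3C(CCCC3=O)=O)=O)c([N+]([O-])=O)c1)<-[CH2:5]=[CH:1]2C(OC)=O`

Across the step the frame stays as it is: Pd4 keeps P3 and P6, which a chain of three methylene groups joins into a six-membered ring with the metal, and each phosphorus keeps its two methyl groups. The aryl ring keeps its nitro group, meta to C2, and its acyl group, para to C2. That acyl carbonyl leads to the carbon between the two ketones of a six-membered cyclohexanedione ring, and the methyl ester stays on C1. The step is `[Pd+:4]<-1<-2(<-[P:6](C)(CCC[P:3]1(C)C)C)([c:2]1ccc(C(C3C(CCCC3=O)=O)=O)c([N+]([O-])=O)c1)<-[CH2:5]=[CH:1]2C(OC)=O>>[Pd+:4]<-1<-23(<-[P:3](C)(CCC[P:6]1(C)C)C)<-[c:2]1(ccc(C(C4C(=O)CCCC4=O)=O)c([cH]12)[N+]([O-])=O)[CH2:5][C@H:1]3C(OC)=O`.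

The step is the shift of an aryl carbon from cationic palladium to a bound alkene. At the start the drawing puts on Pd4 both phosphorus atoms, the aryl carbon C2 and the alkene C1-C5, whose C5 is a terminal methylene and whose C1 bears the ester. The ligands of Pd4 at the start include bis(dimethylphosphino)propane. Behind the coordinates and energies stands a neural network potential named OrbMol v2. The atoms that take part sit at C2, C5 and C1, with Pd4 among them. As drawn, C2-C5 forms, Pd4-C5 breaks, Pd4-C2 loosens, C1-C5 drops from a double to a single bond and Pd4-C1 turns from a dative into a single bond. C1 stays on Pd4 in both drawings and ends as a stereocentre carrying hydrogen and the ester.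

The drawing leaves several things open. How does the alkene lie against the other ligands at the start? At the start the alkene already lies near the plane of the other ligands, and the cost of turning it from an upright form is not counted. Which atoms stand across the metal from each other? At the start C2 stands across Pd4 from P3, at the end C1 from P6, and no rearranged form was examined. What becomes of the aryl ring on the metal at the end? At the end the ring that moved is held side-on by Pd4, through C2 and a neighbouring carbon, drawn as two arrows. And how do the distances run through the three points?

Take the new bond first. C2-C5 runs from 2.69 Å through 2.06 Å at the saddle point to 1.52 Å. Then come the contacts between the metal and the two carbons that join. Pd4-C2 runs from 2.06 Å at the start to 2.13 Å at the saddle point, and Pd4-C5 goes from 2.38 Å at the start to 2.31 Å at the saddle point and to 2.76 Å at the end. The bonds at C1 follow. C1-C5 goes from 1.36 Å at the start to 1.42 Å in the transition state and to 1.52 Å at the end, and Pd4-C1 passes from 2.15 Å at the transition state to 2.09 Å at the end. The phosphorus atoms complete the picture. Pd4-P3 reads 2.30 Å in the transition structure, against 2.38 Å at the start and 2.24 Å at the end, and at the start Pd4-P6 is 2.28 Å, at the saddle point 2.32 Å, at the end 2.40 Å.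

Energies remain. OrbMol v2 imitates ωB97M-V/def2-TZVPD; a small network trained at that level on similar steps corrected its electronic energies. The system carries one positive charge overall, with no counterion. Gas-phase electronic energy is meant, measured from the starting form. The path crosses a saddle point 5.8 kcal/mol above the start. A single initial conformer lies behind the barrier. The step ends 24.8 kcal/mol below its start, leaving a barrier of 30.6 kcal/mol for the way back.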